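`[CH:1]#[N+:9][CH2-:5].c1ccc(CC[C:7]#[CH:2])cc1>>c1ccc(CC[C:7]2=[CH:2][CH2:5][N:9]=[CH:1]2)cc1`

`[CH:1]#[N+:9][CH2-:5].C1COC(C[C:7]#[CH:2])O1>>C1COC(C[C:7]2=[CH:2][CH2:5][N:9]=[CH:1]2)O1`

As drawn, from left to right, either reaction is a 1,3-dipolar cycloaddition of a nitrile ylide to an alkyne.

The same nitrile ylide and the same terminal alkyne unit stand in the benzyl member and in the 1,3-dioxolan-2-yl member. The ylide is a chain of three heavy atoms: the methine carbon C1, triply bonded to the positively charged N9, and the methylene carbon C5, which carries the formal negative charge. The alkyne has a hydrogen on C2 and a side chain on C7. In both reactions the new bonds are C1-C7 and C5-C2, and no bond breaks as drawn. C7-C2, triple in the alkyne, is a double bond in the product. In both members the side chain begins with a methylene carbon bonded to C7. In the benzyl member this carbon carries a benzyl group, a second methylene bonded to a phenyl ring. In the 1,3-dioxolan-2-yl member it carries a ring of three carbons and two oxygens, attached through the carbon between the two oxygens. The changed group thus stands one methylene away from C7, on no reacting atom but on a neighbour of one. Each product is a five-membered ring with one nitrogen atom, a carbon-nitrogen double bond and a carbon-carbon double bond. Its side chain stands on C7.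

Both members' barriers are counted from the separated molecules; no lower barrier is named where the two lie within 1.0 kcal/mol; electronic energy and the level B3LYP-D3(BJ)/def2-SVP apply to every barrier here; the energies in both media rest on the geometries optimised in the gas phase.

The barriers in the gas phase are 5.4 kcal/mol for the benzyl member and 7.8 kcal/mol for the 1,3-dioxolan-2-yl member, a gap of 2.4 kcal/mol with the benzyl member as the lower.

In a conductor-like polarizable continuum model of toluene the barrier is 7.2 kcal/mol for the benzyl member and 8.8 kcal/mol for the 1,3-dioxolan-2-yl member: the two lie 1.6 kcal/mol apart, and the benzyl member has the lower barrier.

The barriers move by +1.8 kcal/mol for the benzyl member and by +1.0 kcal/mol for the 1,3-dioxolan-2-yl member between the gas phase and the conductor-like model of toluene; the gap between the two, counted as the 1,3-dioxolan-2-yl member's barrier less the benzyl member's, changes from +2.4 kcal/mol to +1.6 kcal/mol, by 0.8 kcal/mol.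

Across 136 counted pairs of 153 reactions in this class, a gap moves by 0.3 kcal/mol in the median where a barrier moves by 1.0 kcal/mol (sizes alone), and by 0.5 kcal/mol or less in eight pairs of ten; among the 99 pairs with a called gap in the gas phase the order is the same in the conductor-like model of toluene for 94, the other way round for none and too close to call for 5; the count takes in this pair too.

For a further pair of this class, the gap in the conductor-like model of toluene is usually found within 0.5 kcal/mol of the gap in the gas phase; a barrier by itself moves by 1.0 kcal/mol in the median, at least twice as far as a gap (0.3 kcal/mol); these numbers leave aside how near the continuum model comes to the truth.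

The gap of this pair moves by 0.8 kcal/mol, which lies beyond the 0.5 kcal/mol that covers eight cases of ten; the benzyl member has the lower barrier in the gas phase and in the conductor-like model of toluene alike: the order holds.

How often such an estimate holds was counted on some computed cases of the class; for further cases it may hold less often.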